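As drawn in `C=[C:9]([O:2]C)[CH:6]=[C:5]=[NH:8]>>[H]/[N:8]=[C:5](/[O:2]C)[CH:6]=[C:9]=C`, C9 bears the methoxy oxygen O2 and a terminal methylene group, C6 bears one hydrogen, and C5 stands between C6 and the imino nitrogen N8, which bears one hydrogen. In this step, as in every member of its class, a carbon-oxygen bond forms, a carbon-oxygen bond breaks, a carbon-carbon single bond becomes a double bond and a carbon-carbon double bond becomes a single bond; the members are steps that start from one molecule, all from two public data sets and recomputed here. The sorting looks at the changing bonds and at which of them share an atom, at nothing beyond in the molecule; the members hold up to 10 non-hydrogen atoms.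

The reactant is a ketenimine: C6, C5 and N8 make up its cumulated chain, and C6 is joined to C9, the oxygen-bearing carbon of an enol ether. The methoxy group passes from C9 to C5, two bonds along the carbon chain. The C9-O2 bond breaks and the O2-C5 bond forms. C6-C5 drops to a single bond, and C9-C6 rises to a double bond. At the saddle point O2, C5, C6 and C9 form a ring of four atoms, and N8 lies outside it. The product `[H]/[N:8]=[C:5](\[CH:6]=[C:9]=C)[O:2]C` is new in two places: C9 is now the central carbon of an allene, double-bonded to C6 and to the methylene carbon, and C5 now bears O2 beside the imino nitrogen, as the carbon of an imidate.

On geometries from B3LYP-D3(BJ)/def2-SVP throughout: electronic energies in the gas phase, with barriers from the minimum at the reactant end of the path. -0.8 kcal/mol: by so much this step's barrier moves from B3LYP/def2-SVP, 48.0 kcal/mol, to B3LYP-D3(BJ)/def2-SVP, 47.2 kcal/mol. The 302 steps of its class computed alike show -0.4 kcal/mol in the median for that change, eight of ten between -1.1 kcal/mol and +0.2 kcal/mol: this step lies inside that span. The class's median move is small, -0.4 kcal/mol, so it is the allowance that counts; for a next step of this class computed alike, add the class's median to its barrier at B3LYP/def2-SVP and allow 0.7 kcal/mol either way for the barrier at B3LYP-D3(BJ)/def2-SVP: in the class itself that held for eight of ten or more of the steps. This step's own barriers, 48.0 kcal/mol at B3LYP/def2-SVP and 47.2 kcal/mol at B3LYP-D3(BJ)/def2-SVP, differ by 0.8 kcal/mol; adding the median gives 47.6 kcal/mol and leaves 0.4 kcal/mol: within the allowance. This step is one of the 302 steps counted.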